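How far along its path does the saddle point of this step lie, and does this step stand where its class stands?

Good question, and we can take it slowly, beginning with what the drawings give us. The first molecule is `COC(=O)C[C:4]#[N+:3][S-:6]`, a nitrile sulfide. Its carbon C4 carries a methylene group, and that methylene group is joined to the carbonyl carbon of a methyl ester. So the ester group stands one atom away from C4. C4 is triple-bonded to N3, which carries the formal positive charge. N3 is bonded to S6, which carries the formal negative charge and has no other neighbour. The second molecule is `c1cc([C:9]#[CH:8])ccn1`, a terminal alkyne. Its C8 carries a hydrogen and has C9 as its one other neighbour. Its C9 is bonded directly to a pyridine ring, at the ring carbon opposite the ring nitrogen.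

Now the whole change, with the labels in place: `COC(=O)C[C:4]#[N+:3][S-:6].c1cc([C:9]#[CH:8])ccn1>>COC(=O)C[c:4]1[n:3][s:6][c:9](-c2ccncc2)[cH:8]1`.

As drawn, from left to right, this step is a 1,3-dipolar cycloaddition of a nitrile sulfide to an alkyne.

Let us read the two sides against each other, atom by atom. Two bonds form. C4-C8 joins the carbon of the nitrile sulfide to the hydrogen-bearing end of the alkyne. S6-C9 joins the sulfur to the alkyne carbon that holds the pyridine ring. No bond breaks, and S6 stays attached to N3. The atoms C4, N3, S6, C9 and C8 now close one ring, an isothiazole. C4-N3 and C8-C9, each drawn as a triple bond on the left, stand as ring bonds on the right, and their bond order goes down. The formal charges on N3 and S6 are gone in the product as drawn. The substituents stay where they were: the methylene group with its ester on C4, the pyridine ring on C9, the hydrogen on C8. In the product, then, the pyridine ring sits on the ring carbon bonded to sulfur, and C8 lies between C4 and C9.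

At B3LYP-D3(BJ)/def2-SVP in the gas phase: electronic energies, counted from the complex of the two partners; a bond's progress is the share made of its change in Wiberg bond order between the path's two ends. The step has a barrier of 14.0 kcal/mol and a reaction energy of -74.2 kcal/mol. The saddle point has C4-C8 at 2.23 Å (bond order 0.25) and S6-C9 at 2.96 Å (bond order 0.15).

17%: so far, on the mean, the two forming bonds have come at the saddle point; over 205 steps of the class, computed alike, the median is 18%, and the middle eight tenths run from 16% to 20%: this step lies at the lower edge of that span, within a point of its end. Cut in two at their median reaction energy, -75.4 kcal/mol, these steps part so: the more downhill half has its saddle points at a median of 17%, the other half at 19%: in this class the bonds have come less far at the saddle points of the more downhill steps; this step is of the less downhill half. Beside two other classes computed alike, from the most downhill on, each with its median reaction energy and the median of how far the bonds have come at its saddle points: this step's class, 205 steps: -75.4 kcal/mol, 18%; a cycloreversion of a primary ozonide to a carbonyl oxide and a carbonyl compound, 32 steps: -10.1 kcal/mol, 54%; a loss of carbon monoxide from a pyrrole-2,3-dione to an imidoylketene, 49 steps: +39.7 kcal/mol, 75%. In this step's class the bonds have come within 2 points of the class's median in eight of ten or more of the steps: so much to allow for on a next step of the class; less far the more downhill that next step is. At the more reliable ωB97M-V/def2-TZVP the median reaction energy for this step's class would be about -83 kcal/mol in place of -75.4 kcal/mol. At ωB97M-V/def2-TZVP the median reaction energy for the loss of carbon monoxide from a pyrrole-2,3-dione to an imidoylketene would be about +31 kcal/mol in place of +39.7 kcal/mol.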